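In the reaction `C/[C:4](=[CH:5]/[C:1](C(F)(F)F)=[O:6])[O:7][C:2](=O)C1CC1>>C[C:4](/[CH:5]=[C:1](/C(F)(F)F)[O:6][C:2](=O)C1CC1)=[O:7]`, C1 carries a trifluoromethyl group and is double-bonded to O6. C5 bears one hydrogen and joins C1 to C4. C4 carries a methyl group, is double-bonded to C5, and holds O7 by a single bond. O7 is bonded to C2, the carbonyl carbon of the acyl group. Besides O7, C2 bears an unlabelled carbonyl oxygen and a cyclopropyl group, whose ring has three carbon atoms. The reactant is thus an enol ester on its methyl side and a ketone on its trifluoromethyl side.

The step drawn here, read from left to right, is a 1,5-shift of an acyl group between the two oxygens of an enol ester of a 1,3-dicarbonyl compound.

In the product these two roles are exchanged: the ketone stands on the methyl side and the enol ester on the trifluoromethyl side. One bond forms, O6-C2, and one breaks, O7-C2. The acyl carbon C2 thus changes its oxygen partner, and it keeps its cyclopropyl group and its carbonyl oxygen. Four further bonds change their order, all of them along the chain that runs from O6 through C1, C5 and C4 to O7. C1-C5 rises to a double bond, and C4-O7 rises to a double bond. O6-C1 drops to a single bond, and C5-C4 drops to a single bond. The carbon-carbon double bond of the drawing therefore stands between C4 and C5 in the reactant and between C5 and C1 in the product. O6 begins as a carbonyl oxygen and ends as an ester oxygen, and O7 makes the opposite change. The substituents on the chain stay where they are: the trifluoromethyl group on C1, the hydrogen on C5 and the methyl group on C4. The two ends of the chain carry different groups, so reactant and product are two distinct isomers. The question for the path between them is how far O6-C2 and O7-C2 have come at the saddle point, and where this step stands among the others of its class.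

At B3LYP-D3(BJ)/def2-SVP in the gas phase: electronic energies, counted from the minimum at the reactant end of the path; a bond's progress is the share made of its change in Wiberg bond order between the path's two ends. 14.7 kcal/mol is the barrier, +0.3 kcal/mol the reaction energy. The saddle point has O6-C2 at 1.78 Å (bond order 0.43) and O7-C2 at 1.79 Å (bond order 0.43). 50%: so far, on the mean, the two forming and breaking bonds have come at the saddle point; over 73 steps of the class, computed alike, the median is 50%, and the middle eight tenths run from 49% to 51%: this step lies at that median. These steps split at their median reaction energy, +0.3 kcal/mol: the half with the lower reaction energies has its saddle points at a median of 50%, the other half at 51%: within a point of each other: in this class the two halves do not part; this step is of the half with the lower reaction energies. Beside two other classes computed alike, from the most downhill on, each with its median reaction energy and the median of how far the bonds have come at its saddle points: 118 steps of the kind a 1,3-dipolar cycloaddition of a nitrile oxide to an alkyne: -76.2 kcal/mol, 18%; 90 steps of the kind a Wolff rearrangement: -23.2 kcal/mol, 40%; this step's own class, 73 steps: +0.3 kcal/mol, 50%. Eight of ten or more of the steps of this step's class keep within one point of its median; allow for as much on a next step of the class. At the more reliable ωB97M-V/def2-TZVP the median reaction energy for the Wolff rearrangement would be about -33 kcal/mol in place of -23.2 kcal/mol.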